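`c1ccc(N2C[C@H](c3cc[c:1]([I:2])cc3)C(c3ccco3)=N2)cc1.[Cu:3]<-1(<-[n]2ccccc2-c2cccc[n]21)[N:4]1CCCC1=O`

Our organic partner is an aryl iodide, with iodine I2 bonded to ring carbon C1, and we draw it with its copper complex: `c1ccc(N2C[C@H](c3cc[c:1]([I:2])cc3)C(c3ccco3)=N2)cc1.[Cu:3]<-1(<-[n]2ccccc2-c2cccc[n]21)[N:4]1CCCC1=O>>[Cu:3]<-1([c:1]2ccc([C@@H]3C(=NN(c4ccccc4)C3)c3occc3)cc2)([N:4]2C(=O)CCC2)(<-[n]2ccccc2-c2[n]1cccc2)[I:2]`. The same benzene ring also carries a five-membered pyrazoline ring, which holds a phenyl group on nitrogen and a furyl group on carbon. At the start the two molecules make up a single complex. At the start the aryl halide lies beside the complex and is not bound to Cu3, so the barrier holds its whole approach. At the start Cu3 holds bipyridine and a deprotonated pyrrolidinone. Both bipyridine nitrogens are bonded to Cu3, and N4 belongs to a five-membered lactam ring. In the drawing an arrow marks a bond for which the ligand gives both electrons. In the drawing Cu3-C1 and Cu3-I2 form while C1-I2 breaks. In kind, the step is an oxidative addition of an aryl halide to a neutral copper complex. The complex was taken as a singlet throughout. OrbMol v2 (a neural network potential) gave both energies and geometries. At the finish we find C1, I2, N4 and both bipyridine nitrogens bonded to Cu3.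

The forecaster had the structures, the type of step, the method and a remark on the start, but no number. It read the anionic lactam nitrogen N4 as pushing electron density onto Cu3, making the metal a better donor into the antibonding orbital of C1-I2 than a cationic copper, yet it judged the climb costly, since the filled d shell holds its electrons tightly. It gave the saturated ring carbon between the pyrazoline and the aryl ring little electronic say at C1, and it counted iodide as the best halide for the step, with a weak, polarisable bond to carbon. It pictured a concerted saddle point in which bipyridine flexed and the lactam gave way as aryl and iodine came in. In the gas phase no surroundings took up the charge building on iodine, and dispersion contact in the starting minimum added a little to the climb, so it committed to a high barrier. It held that the new Cu3-C1 bond did not fully repay the lost bond to iodine, which made the step uphill. An uphill step, it reasoned, had a late saddle point, with Cu3-C1 nearly formed and C1-I2 well stretched.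

Now we turn to the calculation. What does it cost to carry Cu3 into C1-I2? OrbMol v2 imitates ωB97M-V/def2-TZVPD; a small network taught at that level on similar steps corrected its electronic energies. Zero-point energy is left out of the electronic energies. The scale is gas-phase electronic energy, from the starting form, except where stated. The step climbs over an 18.3 kcal/mol barrier in electronic energy. The start is one located arrangement of the partners, in one conformer, which need not be the lowest. The guess of 27.0 kcal/mol for the barrier in electronic energy came out 8.7 kcal/mol too high. The step ends 14.2 kcal/mol above its start in electronic energy, and on the board we also write a return barrier of 4.1 kcal/mol in electronic energy. For end minus start in electronic energy the guess came to 12.0 kcal/mol, 2.2 kcal/mol too low. In free energy we read a barrier that comes to 18.1 kcal/mol in free energy (298 K, one atmosphere, low modes treated after Grimme). The thermal terms were taken from the uncorrected potential. In free energy at 298 K, end minus start is 13.0 kcal/mol.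

Next we follow the atoms through the step, starting with the bond that breaks. At the outset C1-I2 is 2.09 Å, at the top 2.39 Å, at the finish 3.01 Å. The forecast of 2.40 Å for C1-I2 in the transition structure was 0.01 Å too long. Now we look at the atoms bonded to Cu3. Cu3-I2 passes from 2.54 Å at the top to 2.48 Å at the finish. Cu3-N4 moves from 1.97 Å at the top to 1.91 Å at the finish. Then we put the angles at the metal on the board. At the top the angle C1-Cu3-I2 is 61°, at the finish 86°. The angle N4-Cu3-C1 runs from 94° at the top to 85° at the finish. We finish with the new bond at the aryl carbon. Cu3-C1 runs from 2.08 Å at the top to 1.90 Å at the finish. On Cu3-C1 at the saddle point the forecaster gave 2.00 Å, which is 0.08 Å too short. At the end of this step one nitrogen of the chelating ligand is held only loosely by copper.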